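Let us put the step on the board: `C1[C@@H]2[C@@H]([C@@](C)(c3c(F)ccc([c:4]3)N(C(=O)c3ccc(cn3)C#N)C[CH:9]=[CH2:7])N=C(O2)N)C(F)(F)CC1>>FC1(F)CCC[C@H]2OC(N)=N[C@]([C@H]21)(C)c1[c:4]2c(N(C[C@@H:9]2[CH2:7])C(c2ncc(C#N)cc2)=O)ccc1F`. C4 is the radical carbon of the benzene ring, and it has a substituted ring carbon on each side: one neighbour carries the amide nitrogen, the other a quaternary carbon that bears a methyl group. A fluorine sits on the ring carbon next to that second neighbour. The nitrogen carries a carbonyl group, which joins it to a pyridine ring with a cyano group, and it also carries the allyl group. In that allyl group, C9 is the inner alkene carbon, one methylene away from the nitrogen, and C7 is the terminal methylene.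

The reaction is a five-membered ring closure by an aryl radical on an allyl group. Comparing the two sides of the board, C9-C4 forms and C7-C9 falls to a single bond. The unpaired electron drawn on C4 in the reactant stands on C7 in the product.

How close are C9 and C4 at the transition state? And what has happened there to the alkene bond? For that alkene we have C7-C9 of length 1.33 Å at the start of the path. The calculation places C9-C4 at 2.30 Å at the saddle point, beside C7-C9 of length 1.34 Å at the saddle point. The two bonds then stand as C9-C4 at 1.53 Å at the product end and C7-C9 at 1.49 Å at the product end.

How large is the barrier, and where does the step finish in energy? Both geometries and energies were computed with OrbMol v2 (a neural network potential). Throughout, counting starts at the starting minimum, in gas-phase electronic energy. The step has a barrier of 1.0 kcal/mol. It comes with a reaction energy of -35.1 kcal/mol between the two end minima. The path was followed from a single initial conformer. The potential aims to copy ωB97M-V/def2-TZVPD.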